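Bonds to make and break in `COC(=O)C[C:9]#[N+:5][N-:3][C:7](C(F)(F)F)=[CH2:1]>>COC(=O)C[C:9]1=[N:5][N:3]=[C:7](C(F)(F)F)[CH2:1]1`: C9-C1 forms, and that is the one new bond as drawn; none is drawn as breaking. As drawn, from left to right, this step is a 1,5-electrocyclisation of an N-vinyl nitrile imine.

Reading the left side: the chain runs C9, N5, N3, C7, C1, and its two ends are the atoms that join, so a ring closes. C9 carries the methylene group bearing the ester group, C7 carries the trifluoromethyl group, and C1 is the methylene end of the vinyl unit. On the left, N5 has the formal plus charge and N3 the formal minus charge; the right side has no formal charges. The other drawn changes: C9-N5 goes from drawn triple to drawn double, N3-C7 rises to a double bond, and C7-C1 drops to a single bond.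

Open points for these notes: how high is the saddle point, from which starting point is that height counted, what do other levels say on the same structures, and what does a continuum solvent do to the number?

For the energies, energies are given in electronic energy at ωB97M-V/def2-TZVP//B3LYP-D3(BJ)/def2-SVP in the gas phase and a barrier is counted from the reactant at its lowest located minimum, unless something else is named. The climb for this step comes out as a 15.4 kcal/mol barrier at ωB97M-V/def2-TZVP//B3LYP-D3(BJ)/def2-SVP in the gas phase, in electronic energy, above the reactant at its lowest located minimum.

Now the starting point. This is one molecule, so there are no separated partners and no complex to count from. The path itself ends on the reactant side in a minimum, and that minimum is a starting point of its own. The path yields a 15.4 kcal/mol barrier at ωB97M-V/def2-TZVP//B3LYP-D3(BJ)/def2-SVP in the gas phase, in electronic energy, above the minimum at the reactant end of the path.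

Next the level, with the geometries held fixed. One set of structures, the saddle point and the minima on both sides as optimised at B3LYP-D3(BJ)/def2-SVP, gives a barrier in electronic energy above the reactant at its lowest located minimum in the gas phase of 18.7 kcal/mol at B3LYP-D3(BJ)/def2-SVP, 18.2 kcal/mol at M06-2X/6-31G(d), 18.4 kcal/mol at PBE0-D3(BJ)/def2-SVP, 18.5 kcal/mol at ωB97X-D/def2-SVP and 15.4 kcal/mol at ωB97M-V/def2-TZVP. Each functional can also be set against the level that produced the geometries. Taking them in turn, from B3LYP-D3(BJ)/def2-SVP to M06-2X/6-31G(d)//B3LYP-D3(BJ)/def2-SVP the barrier, counted from the reactant at its lowest located minimum, moves by 0.5 kcal/mol: the two values count as about the same; both barriers are in electronic energy in the gas phase. For the next one, from B3LYP-D3(BJ)/def2-SVP to PBE0-D3(BJ)/def2-SVP//B3LYP-D3(BJ)/def2-SVP the barrier, counted from the reactant at its lowest located minimum, moves by 0.3 kcal/mol: the two values count as about the same; both barriers are in electronic energy in the gas phase. And for the third, from B3LYP-D3(BJ)/def2-SVP to ωB97X-D/def2-SVP//B3LYP-D3(BJ)/def2-SVP the barrier, counted from the reactant at its lowest located minimum, moves by 0.2 kcal/mol: the two values count as about the same; both barriers are in electronic energy in the gas phase.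

Solvent comes last, two continuum models for each of two solvents. Beginning with the first model, the barrier, counted from the reactant at its lowest located minimum, moves by 0.4 kcal/mol on the way from the gas phase into a conductor-like polarizable continuum model of acetonitrile, at B3LYP-D3(BJ)/def2-SVP, in electronic energy: the two values count as about the same. With the second model of that solvent, the barrier, counted from the reactant at its lowest located minimum, moves by 0.3 kcal/mol on the way from the gas phase into the SMD (solvation model based on density) continuum model of acetonitrile, at B3LYP-D3(BJ)/def2-SVP, in electronic energy: the two values count as about the same. Turning to the other solvent, the barrier, counted from the reactant at its lowest located minimum, moves by 0.2 kcal/mol on the way from the gas phase into a conductor-like polarizable continuum model of toluene, at B3LYP-D3(BJ)/def2-SVP, in electronic energy: the two values count as about the same. In its second model, the barrier, counted from the reactant at its lowest located minimum, moves by 0.3 kcal/mol on the way from the gas phase into the SMD (solvation model based on density) continuum model of toluene, at B3LYP-D3(BJ)/def2-SVP, in electronic energy: the two values count as about the same.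

Where does all this lead? To `COC(=O)CC1=NN=C(C(F)(F)F)C1`, a molecule with a five-membered ring. The calculation returns a -38.3 kcal/mol reaction energy at B3LYP-D3(BJ)/def2-SVP in the gas phase, in electronic energy, between the minima at the two ends of the path. The step also has a -49.8 kcal/mol reaction energy at ωB97M-V/def2-TZVP//B3LYP-D3(BJ)/def2-SVP in the gas phase, in electronic energy, between the minima at the two ends of the path.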